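`[CoH:5]<-1(<-[C-:1]#[O+])(<-[C-]#[O+])(<-[C-]#[O+])<-[CH:3](=[CH2:4]1)C[C@@H]1[C@@H](CC=C)[C@@H](C(O1)=O)Sc1ccccc1`

The lactone ring, the phenylthio group on it and the allyl chain on the neighbouring ring carbon stand unchanged on both sides of this step, and the methylene link that ties the ring to C3 stays in place too. The step runs from a cobalt hydride holding its alkene to a cobalt alkyl: `[CoH:5]<-1(<-[C-:1]#[O+])(<-[C-]#[O+])(<-[C-]#[O+])<-[CH:3](=[CH2:4]1)C[C@@H]1[C@@H](CC=C)[C@@H](C(O1)=O)Sc1ccccc1>>[Co:5](<-[C-]#[O+])([C@H:3]([CH3:4])C[C@@H]1[C@H]([C@H](Sc2ccccc2)C(O1)=O)CC=C)(<-[C-:1]#[O+])<-[C-]#[O+]`. The drawing shows an insertion of an alkene into a cobalt-hydrogen bond that gives the branched alkyl. An arrow in the drawing shows a ligand atom that lends electrons to the metal, and arrows from neighbouring carbons stand together for one side-on hold. The ligands of Co5 at the start include three carbon monoxide ligands. Beside them, H5 sits on Co5 as a hydride, and the terminal alkene C3-C4 is held side-on through both of its carbons, with the chain to the lactone on C3. On Co5, C1 starts opposite H5, and at the end it stands beside H5. At the start the alkene lies across the line from Co5 to H5, so its turn is part of the climb. In the end structure C3 is a stereocentre that carries Co5, the chain to the lactone and C4, now a methyl group that includes H5. C4-H5 forms while Co5-H5 and Co5-C4 turn into an agostic contact. The drawing leaves it out, but at the end H5 and C4 are still held by Co5, an agostic contact. All three points were computed as singlets. Behind both geometries and energies stands a neural network potential, OrbMol v2; OrbMol v2 aims to copy ωB97M-V/def2-TZVPD, and a small network taught at that level on like steps corrected both geometries and energies. Forms with the ligands rearranged were not computed. No other reactive group of the molecule was examined.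

The forecaster was given the drawing, the kind of step, the method and a note on the starting form, and no number. The forecaster reasoned that H5 had to bend off its axis while the alkene turned, at a cost in back-donation from the metal into the alkene, and it expected this distortion to carry the bulk of the barrier. It judged the hydride transfer itself easy on a soft, electron-rich metal. It reasoned that the carbon monoxide ligands, as strong acceptors, left the hydride fairly acidic and weakly bound, which lowered the cost of transfer, and that the unhindered methylene C4 accepted H5 readily. Against this it set the crowding at C3, where the metal ended up next to the chain carrying the lactone and thioether, and it expected the tether to resist the turn a little. Weighing these, it committed to a modest barrier. For the saddle point it expected a compact cyclic arrangement in which H5 still belonged mostly to the metal, with an agostic contact waiting in the product. It judged that Co5-H5 stretched only slightly there and that C4-H5 stayed long, an early transfer that was nonetheless well advanced in geometry.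

Barriers are counted from the starting minimum, in gas-phase electronic energy. The calculation yields an activation barrier of 8.1 kcal/mol. The path was followed from one starting conformer. The guess for the barrier, 12.0 kcal/mol, proved 3.9 kcal/mol too high. End minus start comes to 0.0 kcal/mol, and the two count as level. Zero-point energy is missing from the electronic energies, while a hydrogen moves in this step.

Where does the moving hydrogen stand along the path? At the transition state C4-H5 is 1.63 Å, in the second minimum 1.17 Å. The guess for C4-H5 at the transition state, 1.70 Å, was 0.07 Å too long. How does it part from the metal? At the transition state Co5-H5 comes to 1.50 Å; it is 1.46 Å in the first minimum and 1.73 Å in the second minimum. The forecast of 1.53 Å for Co5-H5 at the saddle turned out 0.03 Å too long. Co5-C4 passes from 2.07 Å in the first minimum to 2.12 Å at the transition state and to 2.19 Å in the second minimum. Co5-C3 runs from 2.09 Å at the transition state to 1.97 Å in the second minimum. What becomes of the alkene bond? C3-C4 goes from 1.39 Å in the first minimum to 1.40 Å at the saddle point and to 1.50 Å in the second minimum. Co5-C1 comes to 1.78 Å at the saddle, against 1.83 Å in the first minimum and 1.79 Å in the second minimum. At the saddle point the angle C3-Co5-H5 comes to 89°, and the angle Co5-H5-C4 is 85° in the transition structure. The drawing fixed which carbon ends on cobalt, and the calculation did not choose it.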